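What could the forecaster see? The drawn structures, the list of bonds that change, the method and the medium. It saw no energy, no distance, no bond order. I start from the same place.

The reactant is `[H]/N=[C:5]1\[CH2:1][NH:3][C:8]1=O`. I count a ring of four atoms. C1 is a methylene carbon. N3 is the ring nitrogen and carries one hydrogen. C8 is the carbonyl carbon. C5 carries the imine nitrogen outside the ring. The products are `[CH2:1]=[NH:3]` and `N=[C:5]=[C:8]=O`. Two ring bonds go. C1-C5 breaks. N3-C8 breaks. The ring splits into two fragments of two ring atoms each. In the drawing C1-N3 rises to a double bond, and C8-C5 rises to a double bond.

Now the forecast. The forecaster reasoned that N3-C8 is an amide bond, made stronger by the nitrogen lone pair giving into the carbonyl group. It expected this bond to resist stretching. The forecaster thought C1-C5 an ordinary single bond that would stretch with help from the imine nitrogen at C5 and from N3 at C1. It therefore guessed a long C1-C5 gap and a shorter N3-C8 gap at the saddle point. The forecaster judged the cumulated fragment costly and the amide in the ring stabilised, so it expected an energy climb to the products. From that climb it expected a late transition state, with the ring largely opened. The forecaster held that uneven, partly charge-separated breaking would ease the barrier, yet it expected the barrier to stay high.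

I move on to the calculation, geometry to begin with. The ring starts with a C1-C5 distance of 1.55 Å at the reactant end of the path and an N3-C8 distance of 1.39 Å. At the saddle point the calculation gives 2.30 Å for C1-C5 and 2.03 Å for N3-C8 at the transition state.

How much bonding is left there? A word on the measures: the bond orders are of Wiberg's kind, in the IAO basis and the charges are IAO charges, at B3LYP-D3(BJ)/def2-SVP. The calculation gives C1-C5 with a bond order of 0.25 at the transition state and N3-C8 with a bond order of 0.33. The two bonds that stay show C1-N3 with a bond order of 1.57 and C8-C5 with a bond order of 1.25. As for progress, the two breaking bonds have made 76% of their change in bond order on average. As for the course of the path, along the path the bonds change in one stage.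

Now I need energies. The convention: unless something else is named, an energy here is an electronic energy at ωB97M-V/def2-TZVP on geometries from B3LYP-D3(BJ)/def2-SVP in the gas phase, and a barrier is counted from the minimum at the reactant end of the path. The calculation gives a 73.1 kcal/mol barrier in electronic energy above the minimum at the reactant end of the path at ωB97M-V/def2-TZVP//B3LYP-D3(BJ)/def2-SVP in the gas phase. For the whole step it gives a reaction energy of 60.3 kcal/mol in electronic energy between the minima at the two ends of the path at ωB97M-V/def2-TZVP//B3LYP-D3(BJ)/def2-SVP in the gas phase.

I take the guesses one at a time. On the carbon-carbon gap: the blind forecast of 2.25 Å for C1-C5 at the transition state came out 0.05 Å too short, which counts as a hit. On the amide gap: the forecast of 1.80 Å for N3-C8 came out 0.23 Å too short. On the place of the saddle point: the blind forecast that the transition state would be late holds: the transition state is late. On the height: the blind forecast of 55.0 kcal/mol for the barrier in electronic energy above the minimum at the reactant end of the path at ωB97M-V/def2-TZVP//B3LYP-D3(BJ)/def2-SVP in the gas phase came out 18.1 kcal/mol too low.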